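The groups at the reacting atoms can be read straight off the drawing: `[CH2:4]=[N+:3]=[N-:6].COc1cccc(C[C:1]#[CH:2])c1>>COc1cccc(C[C:1]2=[CH:2][N:6]=[N:3][CH2:4]2)c1`. On the alkyne, C1 carries a methylene group, and that methylene links it to a benzene ring, which has a methoxy group meta to the link. C2, at the end of the chain, carries one hydrogen. The other molecule is diazomethane, a chain of three heavy atoms. C4 at one end has two hydrogens and no other group, N3 in the middle bears the formal plus charge, and N6 at the far end bears the formal minus charge and no other atom. Both ends of this chain attach to the alkyne. C4 bonds to C1, the alkyne carbon with the methylene group, as the new bond C4-C1, and in the same step N6 bonds to C2, the alkyne carbon with the hydrogen, as the new bond N6-C2. C4-N3 drops to a single bond. C1-C2 drops from a triple to a double bond. The product holds a new ring of five atoms, with C1 bearing the methylene group, C2 its one hydrogen, C4 its two hydrogens, and neither nitrogen a formal charge. The numbers of 44 reactions of our own computing, each, as drawn, a 1,3-dipolar cycloaddition of a diazo compound to an alkyne, stand together on a card (a summary in numbers, counted over reactions of one class) of this reaction's class; without exception they pair a diazo compound with a terminal alkyne; where a reaction has more than one path, the card counts the one that bonds the substituted carbon of the alkyne to the carbon end of the dipole. A barrier counts from the separated molecules; all energies are electronic, at ωB97M-V/def2-TZVP//B3LYP-D3(BJ)/def2-SVP in the gas phase. The card's median barrier is 15.3 kcal/mol, and eight of ten of its barriers lie between 12.3 kcal/mol and 18.8 kcal/mol. The card's test on itself: each member is left out in turn and given the median of the others; the mean absolute error is 2.6 kcal/mol, and 55% of the estimates lie within two kcal/mol. For this reaction, left out of the count, the card says 15.0 kcal/mol. This reaction's barrier from the calculation itself is 15.6 kcal/mol. Held against the range that eight in ten of the card's barriers fill, this barrier lies inside it. The estimate stands 0.6 kcal/mol too low, which is smaller than the 2.6 kcal/mol that the card errs by on the mean. At the saddle point, for C4-C1 the card's middle eight tenths run from 2.24 Å to 2.34 Å, the card's estimate is 2.27 Å, the calculated length 2.23 Å; for N6-C2 the card's middle eight tenths run from 2.12 Å to 2.33 Å, the card's estimate is 2.30 Å, the calculated length 2.34 Å.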